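The question: in the step `[H]/[N:9]=[C:1](/N)N[N:8](N)[CH:4]=C>>C=[CH:4][NH:9][C:1]1(N)N[N:8]1N`, which bonds change between the labelled atoms, and what barrier does the step have in two kinds of calculation?

In the reactant `[H]/[N:9]=[C:1](/N)N[N:8](N)[CH:4]=C`, C1 carries three nitrogens: N9, which bears one hydrogen and is double-bonded to C1; an amino group; and a bridging nitrogen with one hydrogen. This bridging nitrogen links C1 to N8, so C1 and N8 stand one atom apart, with no direct bond between them, and the reactant has no ring. N8 bears three substituents: the bridging nitrogen, a second amino group, and a vinyl group attached through its inner carbon C4. C4 carries one hydrogen and is double-bonded to a methylene end. A class means here the same pattern of bonds that form, break or change their order, between the same elements; its members are steps of two public data sets, computed anew.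

All the changes lie among C1, N8, C4 and N9, and at the saddle point these reacting atoms form a ring of four atoms. N8-C4 breaks, so the vinyl group is lost from N8. C4-N9 forms, and this new bond places the vinyl group on N9. N8-C1 forms, and C1-N9 drops to a single bond. The carbon-carbon double bond of the vinyl group is the same on both sides of the step.

New in the product `C=[CH:4][NH:9][C:1]1(N)N[N:8]1N` is a three-membered ring of C1, N8 and the bridging nitrogen. C1 now bears its amino group and N9 besides its two ring bonds, N8 bears its amino group, and N9 bears one hydrogen and the vinyl group.

On geometries from B3LYP-D3(BJ)/def2-SVP throughout: electronic energies in the gas phase, with barriers from the minimum at the reactant end of the path. -0.5 kcal/mol: by so much this step's barrier moves from M06-2X/def2-TZVP, 91.0 kcal/mol, to ωB97M-V/def2-TZVP, 90.5 kcal/mol. The 101 steps of its class computed alike show -0.8 kcal/mol in the median for that change, eight of ten between -1.9 kcal/mol and +0.4 kcal/mol: this step lies inside that span. Add the class's median to a barrier at M06-2X/def2-TZVP: in eight of ten or more of these steps the sum lay within 1.2 kcal/mol of the barrier at ωB97M-V/def2-TZVP; on a next step of the class allow for as much. On this step itself 91.0 kcal/mol with the median added gives 90.2 kcal/mol, 0.3 kcal/mol from the 90.5 kcal/mol at ωB97M-V/def2-TZVP: within that allowance; taken as it is, the barrier at M06-2X/def2-TZVP misses that at ωB97M-V/def2-TZVP by 0.5 kcal/mol; this step is itself among the 101 steps counted.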